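Which bonds have to be made and broken in `[H]/[N:6]=[CH:3]\N.C[CH2:2][C:8](C)(O)[OH:4]>>C[C:8](O)=[O:4].C[CH2:2][CH:3](N)[NH2:6]`? By its class are meant the steps of two public data sets, computed anew, that share its pattern of bonds formed, broken and changed in order between the same elements.

C3-C2 and N6-H4 have to form; C2-C8 and H4-O4 have to break. Two further bonds keep their atoms and change in order: C8-O4 rises to a double bond, and C3-N6 drops to a single bond.

Which molecules carry these atoms? The first is a one-carbon molecule. Its C3 bears a hydrogen, an amino group and a double bond to N6, and N6 bears one hydrogen of its own. The second is a four-carbon diol. Its C8 bears a methyl group, two hydroxyl groups and the methylene carbon C2, and C2 carries a methyl group and two hydrogens. O4 is the oxygen of one of those hydroxyl groups, and H4 is the hydrogen on it.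

Which atoms change partners? C2 leaves C8, taking its methyl group and its two hydrogens along, and becomes attached to C3. H4 leaves O4 and becomes attached to N6. The amino group on C3 and the other hydroxyl group on C8 take part in none of the bond changes.

What ring do the reacting atoms form? At the saddle point they form a ring of six atoms, which runs C2, C3, N6, H4, O4, C8 and back to C2.

What is new in the products? One is acetic acid, in which C8 bears the methyl group, the remaining hydroxyl group and a double bond to O4. The other is a diamine: C3 carries an ethyl group, a hydrogen and two amino groups, and N6 is one of these amino groups, with the former H4 on it.

Barriers from the separated molecules, in electronic energy, in the gas phase, on geometries optimised at B3LYP-D3(BJ)/def2-SVP. At M06-2X/def2-TZVP this step's barrier is 59.1 kcal/mol, at ωB97M-V/def2-TZVP 58.4 kcal/mol: a move by -0.7 kcal/mol. Eight of ten of the 130 steps of its class computed alike show a move between -0.6 kcal/mol and +1.4 kcal/mol, with a median of +0.6 kcal/mol: this step lies under the lower end of that span. A next step of this class computed alike: its barrier at M06-2X/def2-TZVP plus the class's median, give or take 1.2 kcal/mol, is what to expect at ωB97M-V/def2-TZVP: it held in eight of ten or more of these steps. For this step the sum is 59.7 kcal/mol and the barrier at ωB97M-V/def2-TZVP 58.4 kcal/mol: 1.3 kcal/mol apart, outside the allowance; without the median added the miss is 0.7 kcal/mol; this step is itself among the 130 steps counted.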